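`C[C@@H]1[N:4](C)[C@@H:7]1C#N`

At the saddle point the reacting atoms C7, H7 and N4 form a ring of three atoms, and both bond changes of the step take place within it. The reactant `C[C@@H]1[N:4](C)[C@@H:7]1C#N` is an aziridine. Its ring nitrogen N4 carries a methyl group. The ring carbon C7 carries a cyano group and the hydrogen H7, and the remaining ring carbon carries a methyl group. C7 and N4 are bonded to each other in the reactant and in the product alike, so H7 moves between two directly joined neighbours. C7-H7 breaks and N4-H7 forms. The product `C[C@@H]1[NH+:4](C)[C-:7]1C#N` keeps the aziridine ring as drawn; N4 now bears the former H7 and a formal positive charge, and C7 bears a formal negative charge next to the cyano group. The whole step is `C[C@@H]1[N:4](C)[C@@H:7]1C#N>>C[C@@H]1[NH+:4](C)[C-:7]1C#N`.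

The saddle point and the minima on both sides of it were optimised at B3LYP-D3(BJ)/def2-SVP; each of the other levels enters as a single point on these structures. Two questions are open. How high is the barrier for this hydrogen shift, and where does the product lie relative to the reactant? How does each number move when the level changes? A convention comes before the energies: barriers are counted from the minimum at the reactant end of the path; unless something else is named they are given in electronic energy, in the gas phase, at B3LYP-D3(BJ)/def2-SVP.

For the climb to the saddle point the calculation gives a barrier in electronic energy above the minimum at the reactant end of the path at B3LYP-D3(BJ)/def2-SVP in the gas phase that comes to 74.0 kcal/mol. For the product it gives a reaction energy in electronic energy between the minima at the two ends of the path at B3LYP-D3(BJ)/def2-SVP in the gas phase that comes to 38.0 kcal/mol.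

The next level differs from the geometry's own in the dispersion term alone. Here the calculation gives a barrier in electronic energy above the minimum at the reactant end of the path at B3LYP/def2-SVP//B3LYP-D3(BJ)/def2-SVP in the gas phase that comes to 74.5 kcal/mol, and beside it stands a reaction energy in electronic energy between the minima at the two ends of the path at B3LYP/def2-SVP//B3LYP-D3(BJ)/def2-SVP in the gas phase that comes to 38.7 kcal/mol. As for the dispersion term, at B3LYP-D3(BJ)/def2-SVP, in electronic energy, the D3(BJ) dispersion term moves the barrier, counted from the minimum at the reactant end of the path, by 0.5 kcal/mol, which counts as about the same.

The third level changes both the functional and the basis set. On the same structures the calculation gives a barrier in electronic energy above the minimum at the reactant end of the path at M06-2X/def2-TZVP//B3LYP-D3(BJ)/def2-SVP in the gas phase that comes to 76.1 kcal/mol. For the product it gives a reaction energy in electronic energy between the minima at the two ends of the path at M06-2X/def2-TZVP//B3LYP-D3(BJ)/def2-SVP in the gas phase that comes to 38.2 kcal/mol. Against the geometry's own level, going from B3LYP-D3(BJ)/def2-SVP to M06-2X/def2-TZVP//B3LYP-D3(BJ)/def2-SVP, in electronic energy in the gas phase, raises the barrier, counted from the minimum at the reactant end of the path, by 2.1 kcal/mol.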